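`C/[N:3]=[N+:4](\C)[N-:8]C(=O)C(F)(F)F.CC(=O)[C:1]#[CH:9]`

N3 and N4 each carry a methyl group in `C/[N:3]=[N+:4](\C)[N-:8]C(=O)C(F)(F)F`, and N8 carries the trifluoroacetyl group. N4 has the formal plus charge and N8 the formal minus charge. In `[CH:9]#[C:1]C(C)=O`, C1 carries the acetyl group and C9 carries a hydrogen. Labelled, the whole step runs `C/[N:3]=[N+:4](\C)[N-:8]C(=O)C(F)(F)F.CC(=O)[C:1]#[CH:9]>>CC(=O)[C:1]1=[CH:9][N:3](C)[N:4](C)[N:8]1C(=O)C(F)(F)F`.

The step drawn here, read from left to right, is a 1,3-dipolar cycloaddition of an azimine to an alkyne.

N3-C9 and N8-C1 are the two bonds that form, and the product has a five-membered ring of C1, C9, N3, N4 and N8. C9-C1 drops to a double bond and N3-N4 drops to a single bond.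

How high should the climb be? The forecaster mistakenly put lone pairs on three adjacent nitrogens, though the central N4 as drawn has none, and reasoned that they pushed the occupied frontier orbital up. It reasoned that the trifluoroacetyl group on N8 would temper this somewhat. The acetyl group on C1 should lower the empty orbital of the alkyne and should speed the addition. The hydrogen on C9 should leave that end open. The forecaster concluded that the barrier would stay below that of an azide with the same alkyne.

And the whole step? The forecaster reasoned that two new nitrogen-carbon sigma bonds would pay for one pi component of the triple bond and the nitrogen-nitrogen pi bond. It thought the starting azimine a high-energy arrangement of three nitrogens and expected a strongly downhill step.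

Convention for these notes: unless something else is named, an energy here is an electronic energy at ωB97M-V/def2-TZVP on geometries from B3LYP-D3(BJ)/def2-SVP in the gas phase, and a barrier is counted from the separated molecules.

The climb to the saddle point comes out as an 8.4 kcal/mol barrier in electronic energy above the separated molecules at ωB97M-V/def2-TZVP//B3LYP-D3(BJ)/def2-SVP in the gas phase. Concerning that climb, the blind forecast of 13.0 kcal/mol for the barrier in electronic energy above the separated molecules at ωB97M-V/def2-TZVP//B3LYP-D3(BJ)/def2-SVP in the gas phase was 4.6 kcal/mol too high.

Now up the ladder of energies. The first rung is a 9.4 kcal/mol barrier in electronic energy with zero-point energy above the separated molecules at ωB97M-V/def2-TZVP//B3LYP-D3(BJ)/def2-SVP in the gas phase. Next comes a 9.0 kcal/mol barrier in enthalpy above the separated molecules at ωB97M-V/def2-TZVP//B3LYP-D3(BJ)/def2-SVP in the gas phase. Going from electronic energy to enthalpy at B3LYP-D3(BJ)/def2-SVP in the gas phase moves the barrier, counted from the separated molecules, by 0.6 kcal/mol, which counts as about the same. The rung after that is a 23.1 kcal/mol barrier in free energy (harmonic, 1 atm) above the separated molecules at ωB97M-V/def2-TZVP//B3LYP-D3(BJ)/def2-SVP in the gas phase. Going from electronic energy to free energy (harmonic, 1 atm) at B3LYP-D3(BJ)/def2-SVP in the gas phase raises the barrier, counted from the separated molecules, by 14.7 kcal/mol.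

Low modes after Grimme means that each vibration's entropy is placed between that of a harmonic oscillator and that of a free rotor, the softer the vibration the closer to the rotor, while zero-point energy and enthalpy stay harmonic. That treatment gives a 23.5 kcal/mol barrier in free energy (low modes after Grimme, 1 atm) above the separated molecules at ωB97M-V/def2-TZVP//B3LYP-D3(BJ)/def2-SVP in the gas phase.

The standard state comes last. The harmonic route arrives at a 21.2 kcal/mol barrier in free energy (harmonic, 1 M) above the separated molecules at ωB97M-V/def2-TZVP//B3LYP-D3(BJ)/def2-SVP in the gas phase. The Grimme route arrives at a 21.7 kcal/mol barrier in free energy (low modes after Grimme, 1 M) above the separated molecules at ωB97M-V/def2-TZVP//B3LYP-D3(BJ)/def2-SVP in the gas phase.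

Now where the step leads. The path closes with a reaction energy in electronic energy between the minima at the two ends of the path at ωB97M-V/def2-TZVP//B3LYP-D3(BJ)/def2-SVP in the gas phase that comes to -54.7 kcal/mol. Beside it stands a reaction energy in electronic energy between the minima at the two ends of the path at B3LYP-D3(BJ)/def2-SVP in the gas phase that comes to -54.7 kcal/mol. A third figure is a reaction energy in electronic energy between the separate, relaxed molecules of the two sides at ωB97M-V/def2-TZVP//B3LYP-D3(BJ)/def2-SVP in the gas phase that comes to -65.6 kcal/mol. The blind forecast of -45.0 kcal/mol for the reaction energy in electronic energy between the separate, relaxed molecules of the two sides at ωB97M-V/def2-TZVP//B3LYP-D3(BJ)/def2-SVP in the gas phase was 20.6 kcal/mol too high.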